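One group separates the two aldehydes. In `O=CCc1ccc(F)cc1` a 4-fluorophenyl group stands on the methylene next to the carbonyl carbon, and in `CN(C)C(=O)CC=O` a dimethylcarbamoyl group stands on that same methylene. The partner in both cases is the diene `C=C/C=C/C`, and the reaction as drawn for the 4-fluorophenyl member is `C/[CH:9]=[CH:8]/[CH:3]=[CH2:7].Fc1ccc(C[CH:4]=[O:5])cc1>>C[C@@H:9]1[CH:8]=[CH:3][CH2:7][O:5][C@H:4]1Cc1ccc(F)cc1`. Two bonds form, C9-C4 and C7-O5, and in both members the reacting atoms make up a ring of six atoms at an exo transition state. C4-O5, C9-C8 and C3-C7 drop to single bonds, and C8-C3 rises to a double bond. The varied group stands on no atom that gains or loses a bond; the methylene carrying it is bound to C4, a reacting atom.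

What does a change at this position do to the barrier? Does it reach the new bonds at the transition state, and does it alter where the step ends? The level is ωB97M-V/def2-TZVP//B3LYP-D3(BJ)/def2-SVP in the gas phase, the energies are given in electronic energy and a barrier is counted from the separated molecules, unless something else is named. In the calculation, from the dimethylcarbamoyl member to the 4-fluorophenyl member the barrier in electronic energy above the separated molecules at ωB97M-V/def2-TZVP//B3LYP-D3(BJ)/def2-SVP in the gas phase goes up by 1.5 kcal/mol, from 24.7 kcal/mol to 26.2 kcal/mol.

With the barriers in hand, each transition state comes next. Bond orders are Wiberg bond orders in the IAO basis and charges are IAO charges, at B3LYP-D3(BJ)/def2-SVP. The group stands on the carbon bound to C4. The bond to ask about next is C9-C4, formed at C4, and then C7-O5, formed at the oxygen of the same carbonyl. How long is each in the two members, and what charge sits on C9, C7, C4 and O5? The two members are about the same in the C9-C4 distance, the C7-O5 distance, the charge on C9, the charge on C7, the charge on C4 and the charge on O5, all at the transition state. Where along the path do the two saddle points stand? The transition state is central in both members.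

The step closes the ring of `C[C@@H]1C=CCO[C@H]1Cc1ccc(F)cc1` in the 4-fluorophenyl member and of `C[C@@H]1C=CCO[C@H]1CC(=O)N(C)C` in the dimethylcarbamoyl member. For these closed rings, the reaction energy in electronic energy between the separate, relaxed molecules of the two sides at ωB97M-V/def2-TZVP//B3LYP-D3(BJ)/def2-SVP in the gas phase for the dimethylcarbamoyl member, -27.3 kcal/mol, and that for the 4-fluorophenyl member, -26.9 kcal/mol, are about the same. The barrier can be read a second way as well: the barrier in electronic energy above the separated molecules at B3LYP-D3(BJ)/def2-SVP in the gas phase for the 4-fluorophenyl member, 19.7 kcal/mol, is higher than that for the dimethylcarbamoyl member, 18.1 kcal/mol.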